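Two terminal alkynes, `[CH:1]#[C:9]c1ccncc1` and `[CH:1]#[C:9]CC(=O)OC`, are set against one diazo ketone, `CC(=O)[C:6](C)=[N+:8]=[N-:5]`. In the diazo ketone, C6 bears a methyl and an acetyl group and is double-bonded to N8, with N5 at the end of the chain. Both alkynes have a hydrogen on C1, and they differ in the group on C9. In the 4-pyridyl member a ring carbon is bonded directly to C9; in the (methoxycarbonyl)methyl member a methylene carbon stands between C9 and the ester group. Drawn for the 4-pyridyl member, the step is `CC(=O)[C:6](C)=[N+:8]=[N-:5].c1cc([C:9]#[CH:1])ccn1>>CC(=O)[C@:6]1(C)[N:8]=[N:5][C:9](c2ccncc2)=[CH:1]1`. Two bonds form, C6-C1 and N5-C9, and the ring of the product has five atoms. C6-N8 drops to a single bond. C1-C9, a triple bond as drawn in the alkynes, is drawn double in the product. The varied group therefore sits on an atom that takes a new bond, and C1, the other alkyne carbon, is its neighbour.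

What does exchanging this one group do to the barrier? Unless something else is named, barriers are counted from the separated molecules and given in electronic energy, in the gas phase, at ωB97M-V/def2-TZVP//B3LYP-D3(BJ)/def2-SVP. With the group on C9 exchanged, going from the (methoxycarbonyl)methyl member to the 4-pyridyl member raises the barrier in electronic energy above the separated molecules at ωB97M-V/def2-TZVP//B3LYP-D3(BJ)/def2-SVP in the gas phase by 1.8 kcal/mol, from 13.7 kcal/mol to 15.5 kcal/mol.

What do the two transition states look like? For this comparison, by bond order is meant the Wiberg bond order in the IAO basis, by charge the IAO charge, at B3LYP-D3(BJ)/def2-SVP. The transition state is early in both members. Each transition state has its reacting atoms in a ring of five atoms, and its acetyl carbonyl is s-trans to the reacting C6-N8 double bond. The varied group stands on C9. The bond to ask about next is N5-C9: how far has it come in each member? And how far has C6-C1 come, the bond at the neighbouring carbon? What charges sit on the carbons involved? In the calculation, the two members are about the same in the share of its change in bond order that C6-C1 has made, the share of its change in bond order that N5-C9 has made, the charge on C6, the charge on C1 and the charge on C9, all at the transition state.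

N5 is the nitrogen that ends up bonded to C9. For this atom the optimised structures show N5 with a charge of -0.07 e at the transition state of the 4-pyridyl member, and N5 with a charge of -0.09 e at the transition state of the (methoxycarbonyl)methyl member.

Where does each step end? In each product C6 bears four groups: the methyl group, the acetyl group, N8 and C1. The reaction energy in electronic energy between the separate, relaxed molecules of the two sides at ωB97M-V/def2-TZVP//B3LYP-D3(BJ)/def2-SVP in the gas phase for the (methoxycarbonyl)methyl member, -53.0 kcal/mol, is lower than that for the 4-pyridyl member, -50.7 kcal/mol.

And what do the energies from the geometry level itself give for the two barriers? The barrier in electronic energy above the separated molecules at B3LYP-D3(BJ)/def2-SVP in the gas phase for the (methoxycarbonyl)methyl member, 9.8 kcal/mol, is lower than that for the 4-pyridyl member, 12.2 kcal/mol.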